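`[CH:3]#[N+:9][NH-:5].C/[CH:8]=[CH:6]/[N+](=O)[O-]`

Notes to self on the ring of five atoms in which the bonds change: C3, N9, N5, C6 and C8. Three of them come from `[CH:3]#[N+:9][NH-:5]`, where C3 is the terminal carbon carrying a hydrogen, N9 is the central nitrogen with the formal positive charge, and N5 is the terminal nitrogen with the formal negative charge. The other two come from `C/[CH:8]=[CH:6]/[N+](=O)[O-]`, where C8 bears the methyl group and C6 bears the nitro group. The product is `C[C@H:8]1[CH:3]=[N:9][NH:5][C@@H:6]1[N+](=O)[O-]`.

Reading the drawn structures. C3-C8 forms, and this joins the carbon end of the three-atom partner to the methyl-bearing carbon. N5-C6 forms, and this joins the nitrogen end to the nitro-bearing carbon. C3-N9 is drawn triple on the left and double on the right. C8-C6 drops to a single bond. In the product the methyl and nitro groups stand on neighbouring ring carbons, both of them stereocentres.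

Questions to carry along the path. Where in the stretch of bond change does the transition state lie? How high is it? Do the two new bonds close together or one after the other? Does the path have an intermediate on it?

Conventions, so that I can read these notes later: bond orders are Wiberg bond orders in the IAO basis. Also, energies are given in electronic energy at B3LYP-D3(BJ)/def2-SVP in the gas phase, unless something else is named, and a barrier is counted from the complex of the two partners.

Start at the top of the profile and look at the two gaps that have to close, carbon to carbon and nitrogen to carbon. In the computed path, 32% into the stretch of the path in which the bonds change, the electronic energy at B3LYP-D3(BJ)/def2-SVP in the gas phase stands at 8.9 kcal/mol above the complex of the two partners; C3-C8 is 2.20 Å long (bond order 0.31), N5-C6 is 2.49 Å long (0.18). This point is the saddle point itself: the transition state lies at 32% of the stretch of the path in which the bonds change. By the computed bond changes, judged by how far the bond changes have come, the transition state is early.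

The height, then. The path's own value is a barrier in electronic energy above the complex of the two partners at B3LYP-D3(BJ)/def2-SVP in the gas phase that comes to 8.9 kcal/mol. A single-point energy on the same geometry yields a barrier in electronic energy above the complex of the two partners at ωB97M-V/def2-TZVP//B3LYP-D3(BJ)/def2-SVP in the gas phase that comes to 9.7 kcal/mol.

Next thing to look at is the product side of the saddle point, again at the same two contacts and at where the energy stands relative to the complex. Here the calculation finds that 74% into the stretch of the path in which the bonds change, the electronic energy at B3LYP-D3(BJ)/def2-SVP in the gas phase stands at 22.1 kcal/mol below the complex of the two partners; C3-C8 is 1.59 Å long (bond order 0.93), N5-C6 is 2.00 Å long (0.69).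

On the question of an intermediate, the path runs in one stage.

That leaves the sequence of the two new bonds. The midpoints of change are the numbers to keep: C3-C8 is half changed at 42% of the stretch of the path in which the bonds change, and N5-C6 is half changed at 60% of that stretch. As for the sequence, along the path N5-C6 lags behind C3-C8.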